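`CC(=O)OC[C:4](=[O:8])[CH:5]=[C:3]=[O:1].[CH:2]#[CH:6]>>CC(=O)OC[c:4]1[o:8][cH:2][cH:6][c:3](=[O:1])[cH:5]1`

`Fc1cc(F)cc([C:4]([CH:5]=[C:3]=[O:1])=[O:8])c1.[CH:2]#[CH:6]>>Fc1cc(F)cc(-[c:4]2[cH:5][c:3](=[O:1])[cH:6][cH:2][o:8]2)c1`

The two reactions drawn here belong to one class: read from left to right, each is a [4+2] cycloaddition of an alpha-oxoketene with an alkyne to a 4H-pyran-4-one.

In the acetoxymethyl member and the 3,5-difluorophenyl member alike, the reacting core is one chain of atoms: the carbonyl oxygen O8 is double-bonded to C4, C4 is singly bonded to C5, and C5 is double-bonded to the ketene carbon C3, which carries O1. The partner in each reaction is acetylene, with C2 and C6 joined by a triple bond. Two bonds form, O8-C2 and C3-C6, and none breaks as drawn. Within the chain, O8-C4 drops to a single bond, C5-C3 drops to a single bond and C4-C5 rises to a double bond, while the triple bond C2-C6 becomes a double bond.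

The one group that differs stands on C4. In the acetoxymethyl member it is a methylene carbon bonded to C4 and to the oxygen of an acetate ester. In the 3,5-difluorophenyl member it is a benzene ring bonded to C4 through one ring carbon, with a fluorine on each of the two meta positions. C4 belongs to neither new bond, but it is bonded directly to O8, one end of O8-C2. Each product has a six-membered ring of O8, C2, C6, C3, C5 and C4, with O1 as a carbonyl oxygen on C3, across the ring from O8. The varied group stands on C4, next to the ring oxygen.

The geometries come from B3LYP-D3(BJ)/def2-SVP for both levels; for either member a barrier is the height above the separated molecules; the numbers compared are electronic energies in the gas phase; no lower barrier is named where the two lie within 1.0 kcal/mol.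

At B3LYP-D3(BJ)/def2-SVP one finds a barrier of 15.9 kcal/mol for the acetoxymethyl member and of 14.4 kcal/mol for the 3,5-difluorophenyl member, a gap of 1.5 kcal/mol with the 3,5-difluorophenyl member as the lower.

The acetoxymethyl member's barrier stands at 18.8 kcal/mol and the 3,5-difluorophenyl member's at 17.5 kcal/mol at B3LYP-D3(BJ)/def2-TZVP; the gap is 1.3 kcal/mol, and the lower barrier is the 3,5-difluorophenyl member's.

Going from B3LYP-D3(BJ)/def2-SVP to B3LYP-D3(BJ)/def2-TZVP, the barrier of the acetoxymethyl member moves by +2.9 kcal/mol, that of the 3,5-difluorophenyl member by +3.1 kcal/mol; the gap between the two, counted as the 3,5-difluorophenyl member's barrier less the acetoxymethyl member's, changes from -1.5 kcal/mol to -1.3 kcal/mol, by 0.2 kcal/mol.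

Across 301 counted pairs of 218 reactions in this class, 3.6 kcal/mol is the median size of a barrier's move and 0.3 kcal/mol that of a gap's; eight of ten gaps move by 0.6 kcal/mol or less; 196 of the pairs have a gap that is called at B3LYP-D3(BJ)/def2-SVP: at B3LYP-D3(BJ)/def2-TZVP the order is kept in 179 of these, turned round in none and too close to call in 17; this pair is one of those counted.

Should a further pair of this class come up, take the gap at B3LYP-D3(BJ)/def2-SVP as the estimate of the gap at B3LYP-D3(BJ)/def2-TZVP, usually to within 0.6 kcal/mol; a barrier by itself moves by 3.6 kcal/mol in the median, at least twice as far as a gap (0.3 kcal/mol); these numbers are on the change of level alone, not on how true either level is.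

Here the gap moves by 0.2 kcal/mol, which is within the allowance of 0.6 kcal/mol; the order of the two holds, with the 3,5-difluorophenyl member the lower at B3LYP-D3(BJ)/def2-SVP as at B3LYP-D3(BJ)/def2-TZVP.

How often such an estimate holds was counted on some computed cases of the class; for further cases it may hold less often.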